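Here is the problem as it is set. We have the step `C[N:4](C)[C:1](C)(C)[C:8](O)=[O:3]>>C[N:4](C)[C@@:8]1(O)[O:3][C:1]1(C)C`, a single molecule on each side. The level is B3LYP-D3/TZVP in the gas phase and the energies are given in electronic energy, unless something else is named; a barrier is counted from the reactant as the data set optimised it on its own. The energies are the RGD1 data set's own, at B3LYP-D3/TZVP; the set assigned the saddle point to this reaction with a trained classifier and reports no path followed from it at a DFT level; bond orders and charges are ours, at B3LYP-D3(BJ)/def2-SVP on the data set's geometries. We are asked how high the barrier is and what the distances N4-C8, C1-O3 and C1-N4 are at the transition state.

Let us read the drawings. In the reactant, C1 carries two methyl groups, the dimethylamino nitrogen N4 and the carboxyl carbon C8; O3 is the doubly bonded oxygen on C8. In the product, N4 sits on C8, and O3 bridges C8 and C1 in a three-membered ring of C8, O3 and C1, with the hydroxyl group kept on C8. So three bonds are at stake. C1-N4 breaks. N4-C8 forms. C1-O3 forms. C8-O3 drops to a single bond. The reacting atoms C1, N4, C8 and O3 make a ring of four atoms at the saddle point, and no other molecule takes part.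

What would one say from the structures alone? The forecaster reasoned that breaking the bond from C1 to nitrogen should put cationic character on C1. It thought that the two methyl groups should ease this somewhat and that the nitrogen could bridge toward C8. The forecaster argued that O3 should give up its carbonyl character while C8 should become tetrahedral. With that much reorganisation and a small ring to build, the forecaster expected a high barrier. On the geometry, it reasoned that oxygen would approach a carbon that is only becoming electrophilic, so the new bond to O3 should remain long. The forecaster thought that the nitrogen lone pair attacking the carbonyl carbon should make the new bond to C8 somewhat shorter than that one, though stretched as well.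

Now the energies. For the climb the calculation gives a barrier of 64.5 kcal/mol in electronic energy at B3LYP-D3/TZVP in the gas phase (above the reactant as the data set optimised it on its own). On that height: the blind forecast of 55.0 kcal/mol for the barrier in electronic energy at B3LYP-D3/TZVP in the gas phase (above the reactant as the data set optimised it on its own) came out 9.5 kcal/mol too low. Between the two sides the calculation gives a reaction energy of 28.4 kcal/mol in electronic energy at B3LYP-D3/TZVP in the gas phase (between the molecules of the two sides, each as the data set optimised it on its own). For the way back it gives a reverse barrier of 36.2 kcal/mol in electronic energy at B3LYP-D3/TZVP in the gas phase (above the product as the data set optimised it on its own).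

Next, the geometry of the four-membered arrangement. The calculated saddle point shows lengths of 1.50 Å for N4-C8 and 2.24 Å for C1-O3 and 2.31 Å for C1-N4 at the transition state. On the nitrogen's new bond: the forecast of 1.95 Å for N4-C8 came out 0.45 Å too long. On the oxygen's new bond: the forecast of 2.05 Å for C1-O3 came out 0.19 Å too short.

How far has each bond changed in that one picture? A word on the quantities we use: charges are IAO charges and bond orders are Wiberg bond orders in the IAO basis, at B3LYP-D3(BJ)/def2-SVP on the data set's geometries. On the two forming bonds: N4-C8 stands at 84% of its change in bond order at the transition state, and C1-O3 stands at 30% of its change in bond order. For the breaking bond, C1-N4 stands at 74% of its change in bond order. The carbonyl bond shows a bond order of 1.24 for C8-O3. Where does the charge sit? The calculation puts 0.21 e on C1 and -0.63 e on O3. On the average of the three: the three forming and breaking bonds have made 63% of their change in bond order on average, and the saddle point is late.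

The answer: a barrier of 64.5 kcal/mol in electronic energy at B3LYP-D3/TZVP in the gas phase (above the reactant as the data set optimised it on its own); N4-C8 at 1.50 Å and C1-O3 at 2.24 Å and C1-N4 at 2.31 Å at the transition state.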